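At the reactant end stand two separate molecules, `C=C/[CH:3]=[N+:7](\C)[CH2-:4]` and `C[C:8]#[CH:1]`, and the ring is still open. In the first, N7 carries the formal positive charge and a methyl group. It is drawn with a double bond to C3 and a single bond to C4, the methylene carbon with the formal negative charge. C3 also bears a vinyl group. In the second, C8 and C1 share a triple bond. C8 holds a methyl group and C1 holds a hydrogen.

What has to happen to reach `C=C[C@@H:3]1[N:7](C)[CH2:4][CH:1]=[C:8]1C`? C3-C8 forms and C4-C1 forms. C3-N7 drops to a single bond, and C8-C1 drops to a double bond. The formal charges on N7 and C4 are gone in the product. The drawn product is a ring of five atoms, with the vinyl group still on C3 and the methyl group still on C8.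

Which atoms take part at the top of the path? C3, N7, C4, C1 and C8: at the transition state the reacting atoms form a ring of five atoms.

Three things are open. How high is the climb? Where on the path does its top lie? And does the ring close in one go, or does the path pause at an intermediate?

Two conventions are needed for what comes next. For the energies, what follows is electronic energy at B3LYP-D3(BJ)/def2-SVP in the gas phase wherever nothing else is named, with each barrier counted from the complex of the two partners. For the bonds, bond orders are Wiberg bond orders in the IAO basis.

The place to look on the way up is the pair of gaps between the two molecules, from C3 to C8 and from C4 to C1. In the calculation, at 25% of the stretch of the path in which the bonds change the electronic energy at B3LYP-D3(BJ)/def2-SVP in the gas phase is 5.4 kcal/mol above the complex of the two partners, with C3-C8 at 2.62 Å (bond order 0.16), C4-C1 at 2.35 Å (0.25).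

Where is the top? According to the computed path, the transition state lies at 26% of the stretch of the path in which the bonds change. In terms of the bonds, judged by how far the bond changes have come, the transition state is early.

How high is it? The saddle point stands for a 5.5 kcal/mol barrier in electronic energy above the complex of the two partners at B3LYP-D3(BJ)/def2-SVP in the gas phase. A single-point energy on the same geometry yields a 6.5 kcal/mol barrier in electronic energy above the complex of the two partners at ωB97M-V/def2-TZVP//B3LYP-D3(BJ)/def2-SVP in the gas phase.

Is there a resting place beyond the top? As for the form of the profile, the path runs in one stage.

How do the two new bonds come along on the far side of the saddle point? Each has its own mark on the path. For one of them, C4-C1 reaches half of its change at 42% of the stretch of the path in which the bonds change. For the other, C3-C8 reaches half of its change at 56% of that stretch.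

What remains is the product end, where the same two contacts are to be looked at again, now as bonds of the ring, along with the energy that goes with them. There, at 99% of the stretch of the path in which the bonds change the electronic energy at B3LYP-D3(BJ)/def2-SVP in the gas phase is 57.4 kcal/mol below the complex of the two partners, with C3-C8 at 1.65 Å (bond order 0.91), C4-C1 at 1.54 Å (0.99).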